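The step under discussion is `CO/[CH:7]=[CH:2]/[CH:3]=[CH:1]/CCC/[CH:5]=[CH:8]/Cl>>CO[C@@H:7]1[CH:2]=[CH:3][C@@H:1]2CCC[C@@H:5]2[C@H:8]1Cl`. A methoxy group sits on C7, at one end of the conjugated chain C7, C2, C3, C1, and a chlorine atom sits on C8, at the outer end of the isolated double bond C5-C8. The inner end of that double bond, C5, is tied to C1 by three methylene groups, and this tether holds both reacting parts in one molecule.

The step drawn here, read from left to right, is an intramolecular Diels-Alder reaction.

Two bonds form, C7-C8 and C1-C5. The first joins the two carbons that carry the heteroatom substituents, so the methoxy group and the chlorine atom end up on neighbouring ring carbons. The second joins the two carbons that carry the tether, so a five-membered ring closes. In the product, that ring is fused to a six-membered ring made up of C7, C2, C3, C1, C5 and C8. C2-C3 rises to a double bond, while C7-C2, C3-C1 and C8-C5 each drop to a single bond. C7, C1, C5 and C8 are all drawn as stereocentres in the product.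

The saddle point and the minima on both sides were optimised at B3LYP-D3(BJ)/def2-SVP, and the saddle point has a cis ring fusion. The other two levels are single points on those structures. This discussion concerns one saddle point and its two neighbouring minima, and what the methoxy group or the chlorine atom contributes to the energy is left open. Two questions remain. What does each single-point level do to the barrier, and how high is the barrier at each level?

For the energies that come next, the level is B3LYP-D3(BJ)/def2-SVP in the gas phase, the energies are given in electronic energy and a barrier is counted from the reactant at its lowest located minimum, unless something else is named. Turning to the first of the single-point levels, with B3LYP-D3(BJ)/def2-SVP as the reference, M06-2X/6-311+G(d,p)//B3LYP-D3(BJ)/def2-SVP gives a barrier, counted from the reactant at its lowest located minimum, that is 3.1 kcal/mol higher, in electronic energy in the gas phase. Turning to the second, with B3LYP-D3(BJ)/def2-SVP as the reference, ωB97X-D/def2-SVP//B3LYP-D3(BJ)/def2-SVP gives a barrier, counted from the reactant at its lowest located minimum, that is 4.0 kcal/mol higher, in electronic energy in the gas phase.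

With those shifts stated, the barriers can be set out in the same order. Keeping the structures of the saddle point and of the minima on both sides as B3LYP-D3(BJ)/def2-SVP gave them, the barrier in electronic energy above the reactant at its lowest located minimum in the gas phase is 25.6 kcal/mol at B3LYP-D3(BJ)/def2-SVP, 28.7 kcal/mol at M06-2X/6-311+G(d,p) and 29.6 kcal/mol at ωB97X-D/def2-SVP.

Now the energy change between the two minima. The optimised structures of the reactant and the product come with a reaction energy that comes to -30.6 kcal/mol between the reactant and the product, each at its lowest located minimum, in electronic energy at B3LYP-D3(BJ)/def2-SVP in the gas phase. The first single-point level, applied to these two minima, gives a reaction energy that comes to -33.6 kcal/mol between the reactant and the product, each at its lowest located minimum, in electronic energy at M06-2X/6-311+G(d,p)//B3LYP-D3(BJ)/def2-SVP in the gas phase. The second brings a reaction energy that comes to -37.7 kcal/mol between the reactant and the product, each at its lowest located minimum, in electronic energy at ωB97X-D/def2-SVP//B3LYP-D3(BJ)/def2-SVP in the gas phase.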